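Two bonds are at stake in `C[S@@:6](=O)[O:3][CH2:8][C:1]#[C:7]c1ccc(C#N)cc1>>C[S@@:6](=O)(=[O:3])[C:7](c1ccc(C#N)cc1)=[C:1]=[CH2:8]`: C7-S6 forms and C8-O3 breaks. The step drawn here, read from left to right, is a [2,3] rearrangement of a propargyl sulfinate to an allenyl sulfone.

What do the reacting atoms carry? In the reactant, S6 bears a methyl group and a doubly bonded oxygen, and a single bond joins it to O3. O3 is attached to the methylene carbon C8, C8 to the alkyne carbon C1, and C1 to the alkyne carbon C7. C7 carries the benzene ring, which has a cyano group at the position opposite. In the product, S6 bears the methyl group, two doubly bonded oxygens and C7, while C7, C1 and C8 form an allene chain.

Three further bonds have to change as drawn. O3-S6 rises to a double bond, C1-C8 rises to a double bond, and C7-C1 drops to a double bond. The drawing leaves the main question open: how far has each of the two drawn bond changes gone when the system stands at the top of the path?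

At the transition state, the reacting atoms form a ring of five atoms. The path begins with C8-O3 measuring 1.43 Å at the reactant end of the path. The saddle point shows lengths of 1.95 Å for C7-S6 and 1.59 Å for C8-O3 at the transition state, and the path ends with C7-S6 measuring 1.83 Å at the product end of the path.

How do those lengths translate into progress? By bond order is meant the Wiberg bond order in the IAO basis, by charge the IAO charge, at B3LYP-D3(BJ)/def2-SVP. In the calculation, C7-S6 has covered 84% of the way to its product bond order at the transition state, while C8-O3 has covered 24% of the way to its product bond order. C7-S6 is further along than C8-O3 at the transition state. The bonds of the ring that only change their order carry a bond order of 1.21 for C1-C8 at the transition state, a bond order of 0.86 for O3-S6 and a bond order of 1.96 for C7-C1.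

Where does this place the saddle point along the path? The two forming and breaking bonds have made 54% of their change in bond order on average, and the transition state is central.

What happens to the charges on sulfur and on the two atoms that are its partners in the old and new bonds? Sulfur appears as S6 with a charge of 1.23 e at the reactant end of the path and S6 with a charge of 1.66 e at the transition state. The oxygen partner appears as O3 with a charge of -0.56 e at the reactant end of the path and O3 with a charge of -0.63 e at the transition state. The alkyne carbon appears as C7 with a charge of -0.04 e at the reactant end of the path and C7 with a charge of -0.20 e at the transition state.

How high is the climb to this structure, and where does the step end? Read every energy as free energy (harmonic, 1 atm) at ωB97M-V/def2-TZVP on geometries from B3LYP-D3(BJ)/def2-SVP in the gas phase unless the sentence names something else, and every barrier as measured from the reactant at its lowest located minimum. The climb comes out as a 29.2 kcal/mol barrier in free energy (harmonic, 1 atm) above the reactant at its lowest located minimum at ωB97M-V/def2-TZVP//B3LYP-D3(BJ)/def2-SVP in the gas phase. The step closes with a reaction energy in free energy (harmonic, 1 atm) between the reactant and the product, each at its lowest located minimum at ωB97M-V/def2-TZVP//B3LYP-D3(BJ)/def2-SVP in the gas phase that comes to -9.7 kcal/mol.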